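`C/[N+:9]([CH2-:6])=[CH:7]/C#N.CS[C:1]#[CH:8]>>CS[C:1]1=[CH:8][C@H:7](C#N)[N:9](C)[CH2:6]1`

`C/[N+:9]([CH2-:6])=[CH:7]/C#N.C[C:1]#[CH:8]>>C[N:9]1[CH2:6][C:1](C)=[CH:8][C@@H:7]1C#N`

The two reactions shown share their class: either one, taken from left to right as drawn, is a 1,3-dipolar cycloaddition of an azomethine ylide to an alkyne.

Same in both: the azomethine ylide on the left. N9 carries a methyl group, a formal plus and a double bond to C7, which bears the cyano group; C6 is the methylene end, with a formal minus. Its partner on the left is a terminal alkyne, with C1 triple-bonded to C8 and a hydrogen on C8. On the right of each reaction stands one neutral molecule. That molecule has a five-membered ring with one nitrogen in it. Going round the ring: N9, C6, C1, C8, C7.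

For both reactions the right-hand side has two bonds that the left-hand side lacks: the new bond C7-C8 and the new bond C6-C1. C1-C8 is triple on the left and double on the right. The carbon-nitrogen double bond of the ylide is a single bond on the right, and both formal charges are gone.

The one changed group: the methylthio member has a methylthio group on C1, the methyl member a methyl group on C1. On both sides it sits directly on C1, an atom whose bonds change. In the methylthio member, sulfur is the atom bonded to C1, and that group's methyl carbon lies one bond beyond the sulfur.

A difference of 1.0 kcal/mol or less is too close to call; above that, the lower reaction energy is the more negative or less positive one; either member's reaction energy is a difference between the separate, relaxed molecules of the two sides: right-hand side less left-hand side; what is compared throughout is the reaction energy at B3LYP-D3(BJ)/def2-SVP in the gas phase; the four numbers rest on the structures optimised at B3LYP-D3(BJ)/def2-SVP, on which the harmonic frequencies are computed at the same level; the conditions behind a free energy are an ideal gas at 1 atm for each molecule, and 298.15 K; both reactions join two molecules into one; the entropy lost with the free motion of two molecules enters only the free energy, with a plus sign.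

The methylthio member has a reaction energy of -75.3 kcal/mol in electronic energy, the methyl member one of -72.2 kcal/mol; the two differ by 3.1 kcal/mol, with the methylthio member the lower.

In free energy the methylthio member shows a reaction energy of -56.6 kcal/mol, the methyl member one of -54.5 kcal/mol; the methylthio member's reaction energy is the lower of the two, by 2.1 kcal/mol.

The difference, the methyl member's reaction energy less the methylthio member's, is what a formal exchange would cost or give: the methyl member's reaction forwards together with the methylthio member's backwards.

From electronic energy to free energy, +18.7 kcal/mol is the shift of the methylthio member's reaction energy and +17.7 kcal/mol that of the methyl member's; with its sign, the difference is +3.1 kcal/mol before and +2.1 kcal/mol after the change, 1.0 kcal/mol apart.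

Within the class (545 counted pairs from 374 reactions), the median shift of a reaction energy is 17.7 kcal/mol in size, the median change of a difference 0.7 kcal/mol; eight in ten differences change by 1.6 kcal/mol or less; of 468 pairs with a lower member in electronic energy, that member is still the lower in free energy in 429, the other one in none, and the call is too close in 39; this pair was itself counted.

On a further pair from this class, estimate the difference in free energy by the one in electronic energy; eight times out of ten the two lie within 1.6 kcal/mol; the ranking is kept in 429 of 468 ranked pairs; one reaction energy alone shifts by 17.7 kcal/mol in the median, at least double the 0.7 kcal/mol of a difference; whether the harmonic treatment is right in itself, these counts do not say.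

In this pair the difference changes by 1.0 kcal/mol, within the rule's 1.6 kcal/mol; the methylthio member stays the lower member, in electronic energy and in free energy.

How often such an estimate holds was counted on some computed cases of the class; for further cases it may hold less often.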